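Which bonds change in the step `C[OH:5].[H]/N=[CH:8]\[CH:6]=N\[H]>>[H]/N=[CH:6]/[O:5]C.N=[CH2:8]`, and how high is its barrier? The bonds change in a ring of four reacting atoms at the saddle point: H5, O5, C6 and C8. This step is classed by the bonds that change in it: a carbon-hydrogen bond forms, a carbon-oxygen bond forms, a carbon-carbon bond breaks and a hydrogen-oxygen bond breaks; the other members are steps that start from two molecules, taken from a public data set and computed anew, that share this pattern. In the steps of one class the same bonds change and the same ones share an atom; the members have at most 10 non-hydrogen atoms. Methanol, `C[OH:5]`, is the alcohol of the pair: O5 bears a methyl group and H5. The other molecule, `[H]/N=[CH:8]\[CH:6]=N\[H]`, is the diimine of glyoxal, a chain in which the carbons C6 and C8 are joined to each other. Each of these carbons bears one hydrogen and a double bond to a nitrogen, and each of those nitrogens bears one hydrogen. The reacting atoms of the alcohol are its oxygen and its hydroxyl hydrogen; those of the diimine are the two carbons of its central bond. H5 passes from O5 to C8, and O5 takes the place of C8 on C6: the O5-H5 and C8-C6 bonds break. The step gives two molecules. In `[H]/N=[CH:6]/[O:5]C`, the new O5-C6 bond makes C6 the carbon of an imidate: it now bears O5, its hydrogen and its nitrogen. In `N=[CH2:8]`, methanimine, the new H5-C8 bond gives C8 two hydrogens beside its double bond to nitrogen. In this class two molecules meet at the saddle point; its barriers here are measured from the separated molecules, at B3LYP-D3(BJ)/def2-SVP, gas phase, on that level's own geometries and harmonic frequencies. At absolute zero the vibrations still hold energy, the zero-point energy; its change up to the saddle point corrects the electronic barrier. This step's barrier: 72.1 kcal/mol in electronic energy, 69.0 kcal/mol with zero-point energy; the correction is -3.1 kcal/mol. 66 steps counted for the class: a median correction of -3.2 kcal/mol, four in five between -4.1 kcal/mol and -1.3 kcal/mol; this step's correction lies inside that range. For a further step of the class: its electronic barrier less 3.2 kcal/mol, margin 1.9 kcal/mol: enough in at least four of five counted steps. For this step the median correction gives 68.9 kcal/mol, the computed barrier 69.0 kcal/mol: a gap of 0.1 kcal/mol, inside the margin.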